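For the step `CCC/[CH:5]=[CH:9]/[C:1](C)(C)[S:8][C:3]#[N:6]>>CCC[C@H:5]([CH:9]=[C:1](C)C)[N:6]=[C:3]=[S:8]`, how high is the barrier, and what does the transition state look like?

The forecaster saw only the structures, the bonds that change, the level and the medium; it saw no number of the calculation. As drawn, from left to right, this step is a [3,3]-sigmatropic rearrangement of an allylic cyanate or thiocyanate to an isocyanate or isothiocyanate.

The structures can be read as follows. In the reactant, S8 is bonded to the cyano carbon C3 and to C1, which bears two methyl groups. C1 is joined to C9, and C9 is joined by a double bond to C5, which carries the propyl chain. The nitrogen N6 of the cyano group stands at the other end of this chain of atoms. As drawn, N6-C5 forms and S8-C1 breaks. In the same step C9-C5 drops to a single bond, C1-C9 rises to a double bond, C3-S8 rises to a double bond and N6-C3 drops to a double bond. The reacting atoms form a ring of six atoms at the transition state.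

The forecaster reasoned that S8-C1 was weak at this tertiary carbon. It expected positive character developing at C1 to be well stabilized. It expected this to lower the barrier. It also expected S8-C1 to be stretched at the transition state because of the tertiary centre. The forecaster reasoned that N6-C5 would be only partly made, since the nitrogen end was a small and hard terminus attacking a secondary alkene carbon. The forecaster judged the trisubstituted alkene and the isothiocyanate of the product to be preferred over the disubstituted alkene and the thiocyanate of the reactant. It concluded from that driving force and the partly made bond that the transition state would be early.

The height of the barrier comes next. Throughout, energies are given in free energy (harmonic, 1 M) at ωB97M-V/def2-TZVP//B3LYP-D3(BJ)/def2-SVP in the gas phase and a barrier is counted from the minimum at the reactant end of the path, unless something else is named. The calculation gives a barrier of 22.9 kcal/mol in free energy (harmonic, 1 M) above the minimum at the reactant end of the path at ωB97M-V/def2-TZVP//B3LYP-D3(BJ)/def2-SVP in the gas phase. The blind forecast of 24.0 kcal/mol for the barrier in free energy (harmonic, 1 M) above the minimum at the reactant end of the path at ωB97M-V/def2-TZVP//B3LYP-D3(BJ)/def2-SVP in the gas phase was 1.1 kcal/mol too high, which counts as a hit. The step as a whole comes with a reaction energy of -2.5 kcal/mol in free energy (harmonic, 1 M) between the minima at the two ends of the path at ωB97M-V/def2-TZVP//B3LYP-D3(BJ)/def2-SVP in the gas phase.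

The geometry of the saddle point is the next part of the answer. The bond that breaks begins with an S8-C1 distance of 1.92 Å at the reactant end of the path. The optimised saddle point has an S8-C1 distance of 2.79 Å at the transition state. The forecast of 2.55 Å for S8-C1 was 0.24 Å too short. The new bond ends with an N6-C5 distance of 1.45 Å at the product end of the path. In the saddle point the computed structure shows an N6-C5 distance of 2.23 Å at the transition state. The forecast of 2.15 Å for N6-C5 was 0.08 Å too short, which counts as a hit.

The remaining question is the look of the transition state. The path has a single stage. Its saddle point has a single imaginary frequency of 197i cm-1. Of the stretching of the two forming and breaking bonds in the imaginary mode, N6-C5 makes up 71%. For the electronic structure, charges are IAO charges and bond orders are Wiberg bond orders in the IAO basis, at B3LYP-D3(BJ)/def2-SVP. The bonds that form and break carry an N6-C5 bond order of 0.25 at the transition state and an S8-C1 bond order of 0.21. Elsewhere in the ring the saddle point shows a C3-S8 bond order of 1.51 and a C1-C9 bond order of 1.48. Next come an N6-C3 bond order of 2.42 and a C9-C5 bond order of 1.41. Along the path N6-C5 lags behind S8-C1. In terms of progress, N6-C5 has covered 26% of the way to its product bond order at the transition state, and S8-C1 has covered 76% of the way to its product bond order. On average the two forming and breaking bonds stand at 51% of their change in bond order. The blind forecast that the transition state would be early does not hold: this is a central transition state.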